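`C[Si](C)(C)[N:5]=[N+:4]=[N-:9].N#C[C:2]#[C:1]C#N>>C[Si](C)(C)[n:5]1[n:4][n:9][c:1](C#N)[c:2]1C#N`

`CC(C)[N:5]=[N+:4]=[N-:9].N#C[C:2]#[C:1]C#N>>CC(C)[n:5]1[n:4][n:9][c:1](C#N)[c:2]1C#N`

The two reactions drawn here belong to one class: read from left to right, each is a 1,3-dipolar cycloaddition of an azide to an alkyne.

A single group separates the two: the trimethylsilyl member carries a trimethylsilyl group on N5 of its azide, and the isopropyl member carries an isopropyl group on the same atom. In the trimethylsilyl member, N5 is bonded to a silicon atom that bears three methyl groups; in the isopropyl member, N5 is bonded to a carbon atom that bears two methyl groups and one hydrogen. In both azides, N5 stands at one end of a chain of three nitrogens, with N4 in the middle, formally positive, and N9 at the other end, formally negative. The partner in both members is the same alkyne, in which C1 and C2 are joined by a triple bond and each carries a cyano group. Two bonds form, N5-C2 and N9-C1, and no bond breaks as drawn. The changed group sits directly on N5, an atom that gains a bond in the reaction. Each product is a triazole, a five-membered ring of N5, N4, N9, C1 and C2, with a cyano group on each ring carbon and the changed group on N5, next to C2.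

Every barrier below is an electronic energy in the gas phase; two barriers that lie 1.0 kcal/mol or less apart count as too close to call; each structure is the one optimised at B3LYP-D3(BJ)/def2-SVP, whatever the level of its energy; the zero of both barriers is the separated molecules.

The trimethylsilyl member comes to a barrier of 18.8 kcal/mol at B3LYP/def2-SVP, the isopropyl member to one of 16.3 kcal/mol; between the two lies a gap of 2.5 kcal/mol, the isopropyl member being the lower.

At B3LYP-D3(BJ)/def2-SVP the barrier is 11.0 kcal/mol for the trimethylsilyl member and 9.4 kcal/mol for the isopropyl member: the two lie 1.6 kcal/mol apart, and the isopropyl member has the lower barrier.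

The barriers move by -7.8 kcal/mol for the trimethylsilyl member and by -6.9 kcal/mol for the isopropyl member between B3LYP/def2-SVP and B3LYP-D3(BJ)/def2-SVP; the gap, the isopropyl member's barrier less the trimethylsilyl member's, goes from -2.5 kcal/mol to -1.6 kcal/mol: a move of 0.9 kcal/mol.

Across 510 counted pairs of 385 reactions in this class, a barrier's move has a median size of 6.4 kcal/mol, a gap's move one of 0.6 kcal/mol, and eight of ten gaps move by no more than 1.4 kcal/mol; 263 of the pairs have a gap that is called at B3LYP/def2-SVP: at B3LYP-D3(BJ)/def2-SVP the order is kept in 197 of these, turned round in 7 and too close to call in 59; the count takes in this pair too.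

Where a further pair of the class comes in, the gap at B3LYP-D3(BJ)/def2-SVP is usually found within 1.4 kcal/mol of the gap at B3LYP/def2-SVP; a barrier by itself moves by 6.4 kcal/mol in the median, at least twice as far as a gap (0.6 kcal/mol); these numbers leave aside how near either level comes to the truth.

With 0.9 kcal/mol, the move of this pair's gap lies within the allowance of 1.4 kcal/mol; the pair's order holds: the isopropyl member has the lower barrier at B3LYP/def2-SVP and at B3LYP-D3(BJ)/def2-SVP.

How often such an estimate holds was counted on some computed cases of the class; for further cases it may hold less often.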